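`[CH:5]#[N+:9][CH2-:4].CC(=O)O[CH:7]=[C:1](C)C`

C5-C1 and C4-C7 have to be made, and no bond has to break outright, in `[CH:5]#[N+:9][CH2-:4].CC(=O)O[CH:7]=[C:1](C)C>>CC(=O)O[C@@H:7]1[CH2:4][N:9]=[CH:5][C:1]1(C)C`. The step drawn here, read from left to right, is a 1,3-dipolar cycloaddition of a nitrile ylide to an alkene. On the left stands the ylide `[CH:5]#[N+:9][CH2-:4]`, a chain of three heavy atoms: C5, N9 and C4. C5 carries one hydrogen and is triple-bonded to N9, which bears the formal positive charge. C4 is a methylene end with the formal negative charge. Its partner `CC(=O)O[CH:7]=[C:1](C)C` is an alkene with C7 and C1 as the two double-bonded carbons. C7 carries one hydrogen and the oxygen of an acetate group, and C1 carries two methyl groups. On the right stands one neutral molecule, `CC(=O)O[C@@H:7]1[CH2:4][N:9]=[CH:5][C:1]1(C)C`, a five-membered ring of four carbons and one nitrogen. C5-C1 forms between the hydrogen-bearing end of the ylide and the carbon with the two methyl groups. C4-C7 forms between the methylene end and the carbon with the acetate oxygen. C1-C7 drops to a single bond. C5 and N9 are double-bonded in the ring, and the product is drawn with no formal charges. C7 is drawn with a defined configuration. Each reaction energy is taken between the separate, relaxed molecules of the two sides; the geometries come from B3LYP-D3(BJ)/def2-SVP and stay the same at both levels; electronic energies in the gas phase are used throughout. From B3LYP-D3(BJ)/def2-SVP to ωB97M-V/def2-TZVP this step's reaction energy goes from -67.9 kcal/mol to -75.8 kcal/mol; the shift is -7.9 kcal/mol. Among the 262 steps counted for this class, the same change of level shifts the reaction energy by -6.6 kcal/mol in the median, by -7.9 kcal/mol to -5.8 kcal/mol in eight of ten; this step is among those counted and lies at the lower end of that span. As to a further step of the class, its reaction energy at B3LYP-D3(BJ)/def2-SVP less 6.6 kcal/mol stands for the one at ωB97M-V/def2-TZVP, usually to within 1.3 kcal/mol, as far as that span reaches from the median; what the margin covers is the shift's spread among the counted steps, not the error of either level. On this step: -67.9 kcal/mol less 6.6 kcal/mol gives -74.5 kcal/mol, where ωB97M-V/def2-TZVP gives -75.8 kcal/mol, a gap of 1.3 kcal/mol, inside the margin.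

How often such an estimate holds was counted on some computed cases of the class; for further cases it may hold less often.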